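The forecaster thought of an oxygen on the move when it saw the step `C=[C:5](C/[C:7](N)=[CH:3]/N)[OH:2]>>C=[C:5]1C[C:7]1(N)[CH:3](N)[OH:2]`. What can be read off the drawing comes before anything else. On the left, C5 is bonded to O2, to a terminal methylene carbon and to a second methylene carbon that links it to C7. C7 bears an amino group and is double-bonded to C3, which bears the other amino group. On the right, C5-C7 closes a ring of three carbon atoms. C3-O2 forms, C5-O2 breaks and C7-C3 drops to a single bond.

What does a reader of these structures have to go on? The forecaster pictured one concerted move through a cyclic array of C5, O2, C3 and C7. It judged such a four-centre shift to be orbitally awkward. It reasoned that the amino group on C7 would work against bonding of C5 to C7. The amino group on C3 should do little for the arriving oxygen. The forecaster expected the step to be uphill, with the enol conjugation gone and a vinyl carbon-oxygen bond exchanged for an ordinary one. The forecaster inferred a barrier to match these burdens. It expected a late transition state with the ring largely closed and the oxygen transfer advanced. The oxygen should then stand closer to C3 than to C5. It reasoned that C5-O2 should be stretched and that C3-O2 should be the shorter of the two.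

Each of these claims needs a number, and an energy needs its terms defined. Barriers are counted from the minimum at the reactant end of the path; unless something else is named they are given in electronic energy, in the gas phase, at ωB97M-V/def2-TZVP//B3LYP-D3(BJ)/def2-SVP. What separates the two ends of the path? The calculation gives a reaction energy in electronic energy between the minima at the two ends of the path at ωB97M-V/def2-TZVP//B3LYP-D3(BJ)/def2-SVP in the gas phase that comes to 24.4 kcal/mol. And what of the climb between them? Here the step shows a barrier of 81.4 kcal/mol in electronic energy above the minimum at the reactant end of the path at ωB97M-V/def2-TZVP//B3LYP-D3(BJ)/def2-SVP in the gas phase. The blind forecast of 52.0 kcal/mol for the barrier in electronic energy above the minimum at the reactant end of the path at ωB97M-V/def2-TZVP//B3LYP-D3(BJ)/def2-SVP in the gas phase came out 29.4 kcal/mol too low.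

Next, where does the oxygen stand? The bond it leaves starts with a C5-O2 distance of 1.36 Å at the reactant end of the path. The optimised structure then has a C5-O2 distance of 1.75 Å at the transition state. The forecast of 2.05 Å for C5-O2 came out 0.30 Å too long. What of the bond it is heading for? That bond ends with a C3-O2 distance of 1.43 Å at the product end of the path. The saddle structure holds a C3-O2 distance of 1.98 Å at the transition state. The forecast of 1.95 Å for C3-O2 came out 0.03 Å too short, which counts as a hit. Set side by side, C5-O2 at the transition state, 1.75 Å, is shorter than C3-O2, 1.98 Å. The forecast that the oxygen would stand closer to C3 than to C5 does not hold.

The ring bond remains to be asked about. The saddle structure has a C5-C7 distance of 1.57 Å at the transition state, and the path ends with a C5-C7 distance of 1.47 Å at the product end of the path.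

Distances alone leave open how much bonding is present, so bond orders and charges have to be defined too. The charges are IAO charges and the bond orders are of Wiberg's kind, in the IAO basis, at B3LYP-D3(BJ)/def2-SVP. The calculation assigns a C5-C7 bond order of 0.79 at the transition state, a C3-O2 bond order of 0.35 and a C5-O2 bond order of 0.50. The drawn double bond carries a C7-C3 bond order of 1.05. What happens to the charge on the travelling atom? The oxygen has -0.46 e on O2 at the reactant end of the path, and then -0.61 e on O2 at the transition state. Its new partner has -0.03 e on C3 at the reactant end of the path, and then 0.14 e on C3 at the transition state.

How far has each bond come on its own scale? C5-C7 has covered 81% of the way to its product bond order, while C3-O2 has covered 38% of the way to its product bond order. C5-O2 has covered 54% of the way to its product bond order. On average the three forming and breaking bonds stand at 58% of their change in bond order. As for the sequence, along the path C3-O2 lags behind C5-C7, and along the path C5-C7 changes before C5-O2. Where, then, does the saddle point lie between the two ends? The blind forecast that the transition state would be late does not hold: the saddle point is central.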